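Only the drawing of a reaction lay before the forecaster, along with the list of bonds that change, the level and the medium; every energy, distance and charge of the calculation stayed hidden from it. The reaction as drawn is `C[N+:3](O)([O-:7])[CH3:8]>>C[N:3](O)[O:7][CH3:8]`. On the left, N3 bears four groups: a methyl group without a label, a hydroxyl group, the oxide oxygen O7 and the methyl group C8. N3 carries a formal positive charge there and O7 a formal negative charge. On the right, C8 is bonded to O7, O7 is bonded to N3, and both formal charges are gone. N3 now bears three groups and O7 two. Both sides hold the same atoms, so the step is a shift of one methyl group between two neighbouring atoms. C8-N3 breaks and C8-O7 forms. N3 and O7 are bonded on both sides of the arrow, and the hydroxyl group and the unlabelled methyl group stay where they are.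

The forecaster pictured a three-membered arrangement with C8 bridging N3 and O7. It reasoned that the bridging carbon would have to become trigonal and electron-poor. It thought that the tight ring would force poor overlap with both partner atoms at once. The methyl group should also lack an anti-periplanar path. The oxide oxygen should be a good nucleophile and the positive nitrogen a reasonable leaving group, but neither should lift the cost of the tight ring. The hydroxyl group on N3 might help the nitrogen by inductive withdrawal, yet that help should also fall short of the cost. The forecaster judged such a shift to be intrinsically costly. The forecaster inferred a figure for the barrier from those costs. The forecaster argued that the short nitrogen-oxygen distance would govern the geometry of a bridged migration. The migrating carbon should then stand roughly equidistant from both partners. It guessed one distance for C8-N3 and one for C8-O7, and it concluded that the transition state would be central.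

The calculation takes up these questions in turn. For the energies, the level is ωB97M-V/def2-TZVP//B3LYP-D3(BJ)/def2-SVP in the gas phase and the energies are given in electronic energy, unless something else is named; a barrier is counted from the minimum at the reactant end of the path. As for the course of the reaction, the path has a single stage. That stage is marked by a single imaginary frequency of 863i cm-1. Over it the calculation finds a 66.3 kcal/mol barrier in electronic energy above the minimum at the reactant end of the path at ωB97M-V/def2-TZVP//B3LYP-D3(BJ)/def2-SVP in the gas phase. The blind forecast of 45.0 kcal/mol for the barrier in electronic energy above the minimum at the reactant end of the path at ωB97M-V/def2-TZVP//B3LYP-D3(BJ)/def2-SVP in the gas phase was 21.3 kcal/mol too low. For the step as a whole, the computed result is a reaction energy in electronic energy between the minima at the two ends of the path at ωB97M-V/def2-TZVP//B3LYP-D3(BJ)/def2-SVP in the gas phase that comes to -4.8 kcal/mol.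

The geometry comes next. The carbon-nitrogen bond of the migrating methyl group starts from a C8-N3 distance of 1.49 Å at the reactant end of the path. The same bond then reaches a C8-N3 distance of 1.80 Å at the transition state. The forecast of 1.95 Å for C8-N3 was 0.15 Å too long, which counts as a hit. On the oxygen side, the optimised structure has a C8-O7 distance of 1.87 Å. The forecast of 2.05 Å for C8-O7 was 0.18 Å too long. That contact settles into a C8-O7 distance of 1.42 Å at the product end of the path.

In the figures on bonding, by bond order is meant the Wiberg bond order in the IAO basis, by charge the IAO charge, at B3LYP-D3(BJ)/def2-SVP. Three bonds are in play, and the optimised geometry carries C8-O7 with a bond order of 0.40 at the transition state, C8-N3 with a bond order of 0.49 and N3-O7 with a bond order of 1.09. The motion of the methyl carbon is shared out as well: of the stretching of the two forming and breaking bonds in the imaginary mode, C8-O7 makes up 61%. How far have the bonds come? C8-O7 stands at 37% of its change in bond order at the transition state, and C8-N3 stands at 47% of its change in bond order. On average the two forming and breaking bonds stand at 42% of their change in bond order. The blind forecast that the transition state would be central holds: the saddle point is central.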